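`CC(C)/[C:2](C)=[S+:6]/[O-:8].C[C:4]#[C:7]Br`

Two groups sit on C2 of `C/[C:2](=[S+:6]\[O-:8])C(C)C`: a methyl group and an isopropyl group. C2 is doubly bonded to S6, and S6 is bonded to O8, with a formal positive charge on S6 and a formal negative charge on O8. The second molecule, `C[C:4]#[C:7]Br`, has a triple bond between C4 and C7; C4 bears a methyl group and C7 bears a bromine atom. With labels on the reacting atoms, the reaction as drawn is `CC(C)/[C:2](C)=[S+:6]/[O-:8].C[C:4]#[C:7]Br>>CC(C)[C@@:2]1(C)[S:6][O:8][C:7](Br)=[C:4]1C`. As drawn, from left to right, this step is a 1,3-dipolar cycloaddition of a sulfine (a thiocarbonyl oxide) to an alkyne.

The product `C[C:4]1=[C:7](Br)[O:8][S:6][C@:2]1(C)C(C)C` holds a five-membered ring. Its ring atoms run C2, S6, O8, C7, C4 and back to C2, and the formal charges of the starting molecule are gone. Reading the two sides against each other, two new bonds must form: C2-C4 links C2 to the end of the triple bond that bears the methyl group, and O8-C7 links the oxygen to the end that bears the bromine atom. C2-S6 drops to a single bond. C4-C7 stands as a double bond in the ring as drawn, and C2 carries four different groups there.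

The drawings leave the course of the reaction open: where the transition state lies, how high the barrier is, and how the two new bonds share the path. Throughout, energies are given in electronic energy at B3LYP-D3(BJ)/def2-SVP in the gas phase, unless something else is named, and a barrier is counted from the complex of the two partners. Here by bond order is meant the Wiberg bond order in the IAO basis.

Along the path the atoms to look at are C2 and C4, and O8 and C7. 3% into the stretch of the path in which the bonds change, the electronic energy at B3LYP-D3(BJ)/def2-SVP in the gas phase stands at 13.3 kcal/mol above the complex of the two partners; C2-C4 is 2.72 Å long (bond order 0.05), O8-C7 is 2.50 Å long (0.07).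

Where does the transition state lie? The transition state lies at 37% of the stretch of the path in which the bonds change. How high is the barrier? The calculation gives a barrier of 22.0 kcal/mol in electronic energy above the complex of the two partners at B3LYP-D3(BJ)/def2-SVP in the gas phase, set beside a barrier of 29.8 kcal/mol in electronic energy above the complex of the two partners at ωB97M-V/def2-TZVP//B3LYP-D3(BJ)/def2-SVP in the gas phase. How far have the bond changes come there? Judged by how far the bond changes have come, the transition state is early.

Do the two new bonds change together or one after the other? C2-C4 reaches half of its change at 52% of the stretch of the path in which the bonds change, and O8-C7 reaches half of its change at 53% of that stretch. How many stages does the path have? The path runs in one stage.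

The bonds to look at now are C2-C4 and O8-C7. 100% into the stretch of the path in which the bonds change, the electronic energy at B3LYP-D3(BJ)/def2-SVP in the gas phase stands at 33.2 kcal/mol below the complex of the two partners; C2-C4 is 1.68 Å long (bond order 0.91), O8-C7 is 1.38 Å long (1.03). At 100% of that stretch the path is not yet at its end: the energy there lies 23.7 kcal/mol above the minimum at the product end of the path. The step has a reaction energy of -56.9 kcal/mol in electronic energy between the minima at the two ends of the path at B3LYP-D3(BJ)/def2-SVP in the gas phase. A basis as small as def2-SVP describes oxidised sulfur poorly. On the same geometries the more reliable ωB97M-V/def2-TZVP gives this step a reaction energy of -48.8 kcal/mol.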